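Nitrogen sits directly on both reacting carbons in this pair of molecules: `C=[CH:6][N:2](C)C.[H]/[N:9]=[CH:4]/N>>C=[CH:6][NH:9][C@H:4](N)[N:2](C)C`. The steps classed with this one are steps that start from two molecules, taken from a public data set and computed anew; they share one pattern of bonds with it: two carbon-nitrogen bonds form, a carbon-nitrogen bond breaks and a carbon-nitrogen double bond becomes a single bond. In the steps of one class the same bonds change and the same ones share an atom; the members have at most 10 non-hydrogen atoms.

In the first molecule, C6 is the inner carbon of a vinyl group. It is joined by a double bond to a methylene end and by a single bond to N2, and it carries one hydrogen. N2 is a dimethylamino nitrogen: its three bonds go to two methyl groups and C6, and it bears no hydrogen. In the other molecule, C4 stands between two nitrogens. It has a double bond to N9, a single bond to an amino group, and one hydrogen. N9 carries one hydrogen.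

The dimethylamino nitrogen changes partner: the N2-C6 bond breaks and a new N2-C4 bond forms. The vinyl carbon C6 takes up N9 in its place, through a new C6-N9 bond, and the C4-N9 double bond drops to a single bond. At the saddle point, N2, C4, N9 and C6 form a ring of four atoms.

In the product, C4 bears the dimethylamino group beside its amino group, and it is drawn as a stereocentre. N9 now bears the vinyl group.

One level throughout, B3LYP-D3(BJ)/def2-SVP, geometries and harmonic frequencies included; 298.15 K, ideal gases at 1 atm each; in this class two molecules meet at the saddle point; each barrier is taken from the separated molecules. To reach a free energy of activation the electronic barrier is corrected for zero-point energy, for thermal enthalpy and, through minus the temperature times its change, for entropy. +14.1 kcal/mol: that is the correction of this step, whose barrier is 58.9 kcal/mol in electronic energy and 73.0 kcal/mol in free energy. Taken alone the entropy term amounts to +14.1 kcal/mol; joining two freely moving molecules into one unit at the saddle point trades translation and rotation for vibration. Four in five of 102 counted steps of the class show a correction from +12.0 kcal/mol to +15.1 kcal/mol, median +13.9 kcal/mol; this step's correction lies inside that range. The rule to carry over: electronic barrier plus 13.9 kcal/mol gives the barrier in free energy, within 1.9 kcal/mol for at least four in five counted steps. Here: 72.8 kcal/mol by the sum, 73.0 kcal/mol by the calculation: 0.2 kcal/mol apart, inside the margin.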